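Every bond stays in place across this step, and the start and the end carry one and the same drawing: `[c:1]12c([nH]c([cH:5]2)C(NC[C@H](C(O)=O)N)=O)cc[cH:10][c:2]1-[c:8]1[c:7](ccc[cH:3]1)[CH:6](C)C`. The moving part is the single bond C8-C2, which joins a benzene ring to the six-membered ring of an indole. The motion is the passage of two joined aromatic rings through a common plane. Around C8-C2, C7 bears a branched alkyl carbon, C3 bears a hydrogen, C1 belongs to a fused ring and C10 bears a hydrogen. OrbMol v2 (a neural network potential) produced geometries and energies. Going through the plane brings C7 past C10 and C3 past C1. The labels to keep an eye on are H6 on the isopropyl group, H10 and H3 on the six-membered rings, and H5 on the five-membered ring, which also carries the carboxamide and its amino acid tail.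

With only the drawing and the motion in hand, the forecaster took the five-membered ring to splay outward, leaving H5 to behave much like an ordinary ortho hydrogen. H3 passing H5 therefore looked like a mild hydrogen-against-hydrogen clash of the plain biphenyl kind. The main cost was placed at the other edge, where the isopropyl group was thought to keep H6 in the ring plane, with both methyls straddling that plane, and to present H6 to H10. That made the isopropyl group act little bulkier than a methyl, and opening of the angles at C8 and C2, with some ring bending, was taken to relieve part of the strain. The carboxamide and amino acid tail lay far away and was set aside as a minor matter. The forecaster settled on a barrier slightly above that of an ortho-methyl biaryl and on a strongly twisted minimum, a single bulky ortho group outweighing the weak gain from flattening.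

The potential approximates ωB97M-V with def2-TZVPD. Now to what the calculation returned, taking the shape first and the energy after it. In the first minimum the twist about C8-C2 is about 70°, at the transition state 1°, in the second minimum about 75°. The guess for the twist at the start, 65°, lay about 5° too narrow. The dihedral angle C7-C8-C2-C1 measures 180° in the transition structure. Next come the contacts at the two edges of the passage. At the transition state, where C7 meets C10, H6···H10 is down to 1.72 Å. On the edge where C3 faces C1, the closest contact at the saddle point is H3···H5 at 1.70 Å. Then comes the hinge itself, where the bond and the angle both deserve a look. At the transition state the angle C7-C8-C2 comes to 127°; it is 122° in the first minimum and 122° in the second minimum. C8-C2 is 1.49 Å in the first minimum, 1.51 Å in the transition structure and 1.49 Å in the second minimum. The scale is gas-phase electronic energy, from the starting minimum. The passage costs a barrier of 18.9 kcal/mol. The barrier rests on one initial conformer. For the barrier the forecast stood at 10.0 kcal/mol, 8.9 kcal/mol too low. End minus start comes to 0.8 kcal/mol, and the two count as level. The passage with C7 facing C1 was not computed.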